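`[N-:6]=[N+:7]=[O:3].COC(=O)[CH:5]=[C:4](C)C`

Look at what you can read off the drawing. On the alkene, C5 carries the ester group and one hydrogen, and its neighbour C4 carries two methyl groups. The other molecule is a bare chain of N6, N7 and O3, with no substituents at all. Here is the reaction as drawn: `[N-:6]=[N+:7]=[O:3].COC(=O)[CH:5]=[C:4](C)C>>COC(=O)[C@H:5]1[O:3][N:7]=[N:6][C:4]1(C)C`. As drawn, from left to right, this step is a 1,3-dipolar cycloaddition of nitrous oxide to an alkene. What has to change? O3-C5 and N6-C4 form, while C5-C4 and O3-N7 each drop to a single bond. The product ring holds five atoms: O3, N7, N6, C4 and C5.

What would you expect from these structures alone? One would expect nitrous oxide to be a reluctant partner. The forecaster reasoned that this linear, strongly bound molecule would pay dearly to bend into the needed shape. The ester group should help slightly by lowering the empty orbital of the alkene. The two methyl groups on C4 should hinder the approach of N6. For the overall energy, two new sigma bonds should outweigh the pi bonds they replace. The forecaster reasoned that the ring, a weak nitrogen-nitrogen double bond, lost ester conjugation and a quaternary C4 would pay back part of that gain. The step should still release energy on balance.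

Now fix the terms of the question: what follows is electronic energy at ωB97M-V/def2-TZVP on geometries from B3LYP-D3(BJ)/def2-SVP in the gas phase, with each barrier counted from the separated molecules, wherever nothing else is named. So how high is the saddle point? The calculation gives a 32.1 kcal/mol barrier above the separated molecules, in electronic energy at ωB97M-V/def2-TZVP//B3LYP-D3(BJ)/def2-SVP in the gas phase. The blind forecast of 30.0 kcal/mol for the barrier in electronic energy above the separated molecules at ωB97M-V/def2-TZVP//B3LYP-D3(BJ)/def2-SVP in the gas phase lies 2.1 kcal/mol under the calculated value.

Does that figure depend on the level? Keep the geometries and change only the level, and you see this: the barrier in electronic energy above the separated molecules in the gas phase, always with the saddle point and the minima on both sides as optimised at B3LYP-D3(BJ)/def2-SVP, comes to 27.3 kcal/mol at B3LYP-D3(BJ)/def2-SVP, 25.4 kcal/mol at B3LYP-D3(BJ)/6-31G(d), 35.3 kcal/mol at M06-2X/def2-TZVP, 31.5 kcal/mol at ωB97X-D/def2-SVP and 32.1 kcal/mol at ωB97M-V/def2-TZVP. Now take the shifts one at a time. Set against B3LYP-D3(BJ)/def2-SVP, B3LYP-D3(BJ)/6-31G(d)//B3LYP-D3(BJ)/def2-SVP lowers the barrier, counted from the separated molecules, by 1.9 kcal/mol; both barriers are in electronic energy in the gas phase. Moving on, set against B3LYP-D3(BJ)/def2-SVP, ωB97X-D/def2-SVP//B3LYP-D3(BJ)/def2-SVP raises the barrier, counted from the separated molecules, by 4.2 kcal/mol; both barriers are in electronic energy in the gas phase. The third comparison completes the set: set against B3LYP-D3(BJ)/def2-SVP, M06-2X/def2-TZVP//B3LYP-D3(BJ)/def2-SVP raises the barrier, counted from the separated molecules, by 8.0 kcal/mol; both barriers are in electronic energy in the gas phase.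

Where does the step lead? The step has a reaction energy that comes to -8.8 kcal/mol between the separate, relaxed molecules of the two sides, in electronic energy at ωB97M-V/def2-TZVP//B3LYP-D3(BJ)/def2-SVP in the gas phase. The blind forecast of -14.0 kcal/mol for the reaction energy in electronic energy between the separate, relaxed molecules of the two sides at ωB97M-V/def2-TZVP//B3LYP-D3(BJ)/def2-SVP in the gas phase lies 5.2 kcal/mol under the calculated value. The path also has a reaction energy that comes to -4.6 kcal/mol between the minima at the two ends of the path, in electronic energy at ωB97M-V/def2-TZVP//B3LYP-D3(BJ)/def2-SVP in the gas phase.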